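For the step `C[C:10](=[O:4])[C:3](C(F)F)=[C:1]=[O:6].CO[C:9]#[CH:7]>>CO[c:9]1[o:4][c:10](C)[c:3](C(F)F)[c:1](=[O:6])[cH:7]1`, which bonds are made and changed between which atoms, and what barrier does the calculation give?

As drawn, from left to right, this step is a [4+2] cycloaddition of an alpha-oxoketene with an alkyne to a 4H-pyran-4-one.

Two bonds have to be made, O4-C9 and C1-C7, and no bond breaks outright as drawn. In the ketene partner, O4 is the oxygen of an acetyl group: it is double-bonded to C10, which carries a methyl group and is joined by a single bond to C3. C3 bears a difluoromethyl group and is double-bonded to the ketene carbon C1, and C1 carries O6. The alkyne partner is a terminal one: C9 carries a methoxy group, C7 carries one hydrogen, and a triple bond joins the two carbons. O4 attaches to the methoxy-bearing carbon C9, and the ketene carbon C1 attaches to C7, the carbon with the hydrogen. The drawn bonds of the chain between O4 and C1 change as well: O4-C10 drops to a single bond, C10-C3 rises to a double bond, and C3-C1 drops to a single bond. The triple bond C9-C7 becomes a double bond. What is new in the product is a six-membered ring with O4 as its ring oxygen: C1 is now a ring carbonyl carbon bearing O6, C9 bears both the methoxy group and the ring oxygen, and C7 is a ring carbon with its hydrogen. The methyl group on C10 and the difluoromethyl group on C3 stay where they stood.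

Both barriers are electronic energies in the gas phase, counted from the separated molecules, on geometries from B3LYP-D3(BJ)/def2-SVP. The barrier of this step: 8.5 kcal/mol at B3LYP/def2-SVP; 2.8 kcal/mol at B3LYP-D3(BJ)/def2-SVP; the move, -5.7 kcal/mol. For that change the class's median is -6.0 kcal/mol over 127 steps computed alike; eight of ten lie between -6.9 kcal/mol and -5.2 kcal/mol; this step lies inside that span. A next step of this class computed alike: its barrier at B3LYP/def2-SVP plus the class's median, give or take 0.9 kcal/mol, is what to expect at B3LYP-D3(BJ)/def2-SVP: it held in eight of ten or more of these steps. For this step too the sum came within the allowance: 2.5 kcal/mol, 0.3 kcal/mol from its barrier at B3LYP-D3(BJ)/def2-SVP; taken as it is, the barrier at B3LYP/def2-SVP misses that at B3LYP-D3(BJ)/def2-SVP by 5.7 kcal/mol; this step is itself among the 127 steps counted.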